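Read the groups on the reacting atoms off the drawing: `C[C:7]1([O:3][C:5](=O)C#N)C[CH2:2]1>>C[C:7](C[CH2:2][C:5](=O)C#N)=[O:3]`. In this step, as in every member of its class, a carbon-carbon bond forms, a carbon-carbon bond breaks, a carbon-oxygen bond breaks and a carbon-oxygen single bond becomes a double bond; the members are steps that start from one molecule, all from two public data sets and recomputed here. Membership goes by the changing bonds and by which of them share an atom, not by what else the molecule bears; the largest member has 10 non-hydrogen atoms.

What is the reactant? It is a cyclopropyl ester of cyanoformic acid. Its three-membered ring holds C7, C2 and one further methylene carbon. C7 bears the methyl group and O3, and it carries no hydrogen. C2 bears two hydrogens and nothing beyond the ring. O3 links C7 to C5, the carbonyl carbon of the ester, and C5 bears the cyano group.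

Which bonds change? C2-C5 forms. C7-C2 breaks, so the ring opens between those two atoms. C5-O3 breaks, and the ester link is lost with it. C7-O3 rises to a double bond. At the saddle point, C2, C5, O3 and C7 form a ring of four atoms.

What is new in the product? It is an open chain with a ketone at C7 and an acyl cyanide at C5. Two methylene carbons, C2 and the one without a label, join these two carbonyl carbons.

The geometries come from B3LYP-D3(BJ)/def2-SVP; the barriers, electronic energies in the gas phase, count from the minimum at the reactant end of the path. The barrier of this step: 63.0 kcal/mol at B3LYP-D3(BJ)/def2-SVP; 63.1 kcal/mol at ωB97M-V/def2-TZVP; the move, +0.1 kcal/mol. The 107 steps of its class computed alike show +3.0 kcal/mol in the median for that change, eight of ten between +0.7 kcal/mol and +5.0 kcal/mol: this step lies under the lower end of that span. For a next step computed alike expect the barrier at ωB97M-V/def2-TZVP within 2.3 kcal/mol of its barrier at B3LYP-D3(BJ)/def2-SVP plus the class's median: of the steps counted, eight of ten or more bear that out. This step's own two misses: 0.1 kcal/mol with nothing added, 2.9 kcal/mol with the median added (66.0 kcal/mol against 63.1 kcal/mol); the second is outside the allowance; for this one step adding the median widens the miss. The 107 steps counted include this step.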